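The step `C[C:1](=O)[O:2]/[C:9](C)=[C:3](/Br)[C:8](C(F)(F)F)=[O:6]>>C[C:1](=O)[O:6]/[C:8](C(F)(F)F)=[C:3](/Br)[C:9](C)=[O:2]` has to make the bond O6-C1 and break the bond O2-C1. C1 is the carbonyl carbon of the acyl group; it carries a methyl group and is bonded to O2 in the reactant and to O6 in the product. The chain between the two oxygens runs through O2, C9, C3, C8 and O6, and its bonds are redrawn as well: C8-C3 rises to a double bond, C9-O2 rises to a double bond, O6-C8 drops to a single bond and C3-C9 drops to a single bond. Bromine stays on C3, the methyl group on C9 and the trifluoromethyl group on C8. In the reactant, the ester oxygen stands on the carbon with the methyl group and the ketone oxygen on the carbon with the trifluoromethyl group; in the product, these two roles are exchanged. The step drawn here, read from left to right, is a 1,5-shift of an acyl group between the two oxygens of an enol ester of a 1,3-dicarbonyl compound.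

The saddle point and the minima on both sides were optimised at B3LYP-D3(BJ)/def2-SVP, and every other level is a single point on those geometries. How high is the barrier to this exchange, and how far does that number differ from level to level? Unless something else is named, an energy here is an electronic energy at B3LYP-D3(BJ)/def2-SVP in the gas phase, and a barrier is counted from the reactant at its lowest located minimum. For the first of the two other levels, set against B3LYP-D3(BJ)/def2-SVP, B3LYP/def2-SVP//B3LYP-D3(BJ)/def2-SVP moves the barrier, counted from the reactant at its lowest located minimum, by 0.1 kcal/mol, which counts as about the same, both in electronic energy in the gas phase. For the second, set against B3LYP-D3(BJ)/def2-SVP, M06-2X/def2-TZVP//B3LYP-D3(BJ)/def2-SVP raises the barrier, counted from the reactant at its lowest located minimum, by 4.2 kcal/mol, both in electronic energy in the gas phase. Now the barriers themselves. For carrying C1 from O2 to O6, the barrier in electronic energy above the reactant at its lowest located minimum in the gas phase, always with the saddle point and the minima on both sides as optimised at B3LYP-D3(BJ)/def2-SVP, comes to 13.4 kcal/mol at B3LYP-D3(BJ)/def2-SVP, 13.6 kcal/mol at B3LYP/def2-SVP and 17.6 kcal/mol at M06-2X/def2-TZVP.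

The two sides hold the same atoms and differ in which carbon bears the ester oxygen. How far apart do they lie? The calculation finds a 0.9 kcal/mol reaction energy in electronic energy between the separate, relaxed molecules of the two sides at B3LYP-D3(BJ)/def2-SVP in the gas phase. Beside it stands a 0.8 kcal/mol reaction energy in electronic energy between the separate, relaxed molecules of the two sides at B3LYP/def2-SVP//B3LYP-D3(BJ)/def2-SVP in the gas phase. The remaining level yields a 0.2 kcal/mol reaction energy in electronic energy between the separate, relaxed molecules of the two sides at M06-2X/def2-TZVP//B3LYP-D3(BJ)/def2-SVP in the gas phase.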